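Let us start with what the drawing of `N[CH:5]([C:2](=O)O)[NH:3][OH:1]` tells us. C5 is the hub: it carries a hydrogen, an amino group, the carboxylic acid carbon C2 and the nitrogen N3. N3 in turn carries a hydrogen and the hydroxyl oxygen O1. So the chain of reacting atoms runs C2, C5, N3, O1, with the acid group at one end and the hydroxyl group at the other.

Now the products, `[H]/[N:3]=[CH:5]\N` and `O=[C:2](O)[OH:1]`. The hydroxyl group ends up on the acid carbon, so C2-O1 forms. The acid carbon leaves the hub, so C5-C2 breaks, and the nitrogen gives up its oxygen, so N3-O1 breaks. What remains between hub and nitrogen is drawn as a double bond in the product: C5-N3 rises to a double bond. One molecule becomes two, an amidine fragment and carbonic acid.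

For O1 to reach C2 while the rest lets go, the chain has to close on itself, and at the saddle point the reacting atoms form a ring of four: C2, C5, N3 and O1.

That is as much as the drawing yields. How high is the barrier for this exchange, and how much does the number depend on the level at which we ask? What does the reaction energy come to? Before any energy goes on the board we fix our convention: what follows is electronic energy at B3LYP-D3(BJ)/def2-SVP in the gas phase wherever nothing else is named, with each barrier counted from the minimum at the reactant end of the path.

For the step as optimised, we write down a barrier in electronic energy above the minimum at the reactant end of the path at B3LYP-D3(BJ)/def2-SVP in the gas phase that comes to 55.1 kcal/mol. Beside it goes a reaction energy in electronic energy between the minima at the two ends of the path at B3LYP-D3(BJ)/def2-SVP in the gas phase that comes to -52.6 kcal/mol.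

Next we keep those structures and take single points on them, one level at a time. The calculation returns a barrier in electronic energy above the minimum at the reactant end of the path at M06-2X/def2-TZVP//B3LYP-D3(BJ)/def2-SVP in the gas phase that comes to 63.7 kcal/mol. As for the difference, set against B3LYP-D3(BJ)/def2-SVP, M06-2X/def2-TZVP//B3LYP-D3(BJ)/def2-SVP raises the barrier, counted from the minimum at the reactant end of the path, by 8.6 kcal/mol, both in electronic energy in the gas phase. The two ends of the path are then separated by a reaction energy in electronic energy between the minima at the two ends of the path at M06-2X/def2-TZVP//B3LYP-D3(BJ)/def2-SVP in the gas phase that comes to -49.2 kcal/mol.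

The remaining level on our board yields a barrier in electronic energy above the minimum at the reactant end of the path at ωB97M-V/def2-TZVP//B3LYP-D3(BJ)/def2-SVP in the gas phase that comes to 59.8 kcal/mol. Here, set against B3LYP-D3(BJ)/def2-SVP, ωB97M-V/def2-TZVP//B3LYP-D3(BJ)/def2-SVP raises the barrier, counted from the minimum at the reactant end of the path, by 4.7 kcal/mol, both in electronic energy in the gas phase. For the products against the reactant we note a reaction energy in electronic energy between the minima at the two ends of the path at ωB97M-V/def2-TZVP//B3LYP-D3(BJ)/def2-SVP in the gas phase that comes to -48.1 kcal/mol.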